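`Fc1ccc(/[CH:2]=[CH:8]/[CH2:4][O:5][C:1](C(Cl)(Cl)Cl)=[NH:7])cc1`

Bonds to account for: N7-C2 has to be made and O5-C4 has to be broken, in `Fc1ccc(/[CH:2]=[CH:8]/[CH2:4][O:5][C:1](C(Cl)(Cl)Cl)=[NH:7])cc1>>Fc1ccc([C@@H:2]([NH:7][C:1](C(Cl)(Cl)Cl)=[O:5])[CH:8]=[CH2:4])cc1`.

As drawn, from left to right, this step is a [3,3]-sigmatropic rearrangement of an allylic imidate to an amide (the Overman type).

On the left stands the imidate. C1 carries a trichloromethyl group, a double bond to N7 and a single bond to O5, and N7 bears one hydrogen. O5 is tied to the methylene carbon C4, C4 to C8, and C8 to C2 by a trans double bond. C2 and C8 each carry one hydrogen, and C2 also holds a phenyl ring with fluorine at the para position. Read along the chain, the reacting atoms run N7, C1, O5, C4, C8, C2, so the two ends of this six-atom chain are the atoms that get joined.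

On the right stands the trichloroacetamide. C1 is now a carbonyl carbon with O5 as its oxygen, and N7 links C1 to C2. C1-O5 rises to a double bond and N7-C1 drops to a single bond. At the other end of the chain, C8-C2 drops to a single bond and C4-C8 rises to a double bond, which gives a terminal vinyl group with C4 as its methylene end. C2 now has four different partners: hydrogen, N7, C8 and the fluorophenyl ring. It is a stereocentre, drawn with one defined configuration, and the reactant has no stereocentre. The two sides are isomers, and neither carries a formal charge.

Each reaction energy is taken between the reactant and the product, each at its lowest located minimum; the comparison is of electronic energies in the gas phase; one set of geometries, optimised at B3LYP-D3(BJ)/def2-SVP, serves both levels.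

This step's reaction energy reads -15.7 kcal/mol at B3LYP-D3(BJ)/def2-SVP and -14.8 kcal/mol at ωB97M-V/def2-TZVP; the shift is +0.9 kcal/mol.

Within the class, over 279 counted steps, the median shift is +2.6 kcal/mol, with eight of ten between +0.6 kcal/mol and +4.7 kcal/mol; this step is among those counted and lies inside that span.

As to a further step of the class, add 2.6 kcal/mol to its reaction energy at B3LYP-D3(BJ)/def2-SVP to estimate the one at ωB97M-V/def2-TZVP, usually to within 2.1 kcal/mol (how far the span above reaches from its median); what the margin covers is the shift's spread among the counted steps, not the error of either level.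

On this step: -15.7 kcal/mol plus 2.6 kcal/mol gives -13.1 kcal/mol; at ωB97M-V/def2-TZVP the calculation gives -14.8 kcal/mol, 1.7 kcal/mol away, inside the margin.

How often such an estimate holds was counted on some computed cases of the class; for further cases it may hold less often.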